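Bonds first. In `[CH:3]#[N+:5][CH2-:8].CC(C)OC[C:4]#[CH:6]>>CC(C)OC[C:4]1=[CH:6][CH2:8][N:5]=[CH:3]1` I have to make two new bonds, C3-C4 and C8-C6. The drawing breaks none outright.

I take the left-hand molecule atom by atom. `[CH:3]#[N+:5][CH2-:8]` is a chain of three heavy atoms. C3 carries one hydrogen and a triple bond to N5. N5 stands between C3 and C8 and holds the formal plus charge. C8 is the methylene end, and it holds the formal minus charge. So the outer atoms of that chain are C3 and C8, and those two carbons must find new partners.

Now the other molecule. `CC(C)OC[C:4]#[CH:6]` has a carbon-carbon triple bond at its end. C6 is the terminal carbon, with one hydrogen. C4 is the inner one, and it carries the methylene that leads through the ether oxygen to the isopropyl group. That side chain is a spectator in the drawing: none of its bonds is made or broken.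

I pair the ends. C3 goes to C4, and C8 goes to C6. Then I walk round the drawn product, `CC(C)OC[C:4]1=[CH:6][CH2:8][N:5]=[CH:3]1`. It holds a five-membered ring. Going round it I pass C4, C6, C8, N5 and C3, then come back to C4. C4-C6 is drawn triple in the starting molecule and double in the ring, and C3-N5 likewise goes from triple to double. The side chain stays on C4.

As drawn, from left to right, this step is a 1,3-dipolar cycloaddition of a nitrile ylide to an alkyne.

That settles the drawing. Now the numbers need a footing. What follows is electronic energy at B3LYP-D3(BJ)/def2-SVP in the gas phase wherever nothing else is named, with each barrier counted from the complex of the two partners. By bond order is meant the Wiberg bond order in the IAO basis.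

I look at the gap between C3 and C4, and the gap between C8 and C6. At 1% of the stretch of the path in which the bonds change the electronic energy at B3LYP-D3(BJ)/def2-SVP in the gas phase is 4.7 kcal/mol above the complex of the two partners, with C3-C4 at 2.72 Å (bond order 0.06), C8-C6 at 2.71 Å (0.06).

Where does the transition state lie? The transition state lies at 26% of the stretch of the path in which the bonds change.

How high is it? The calculation finds a barrier in electronic energy above the complex of the two partners at B3LYP-D3(BJ)/def2-SVP in the gas phase that comes to 8.2 kcal/mol. Beside it stands a barrier in electronic energy above the complex of the two partners at ωB97M-V/def2-TZVP//B3LYP-D3(BJ)/def2-SVP in the gas phase that comes to 9.8 kcal/mol.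

How far have the bond changes come there? Judged by how far the bond changes have come at the transition state, 20% on average (under 40% early, over 60% late), the transition state is early; the per cent of the stretch says where it lies on the way, which is another measure.

Along the path the bonds change in one stage.

I turn to C3-C4 and C8-C6 once more. At 97% of the stretch of the path in which the bonds change the electronic energy at B3LYP-D3(BJ)/def2-SVP in the gas phase is 73.2 kcal/mol below the complex of the two partners, with C3-C4 at 1.62 Å (bond order 1.00), C8-C6 at 1.61 Å (0.99). The point at 97% of that stretch is not the path's end: its energy stands 16.7 kcal/mol above the minimum at the product end of the path. The whole step carries a reaction energy in electronic energy between the minima at the two ends of the path at B3LYP-D3(BJ)/def2-SVP in the gas phase that comes to -89.9 kcal/mol.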